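The forecaster's first thought on seeing the structures was that this step should be very costly. Put yourself in that position for a moment. You have `[CH3:8][c:2]1[cH:5][o:3][cH:4][n:6]1` on the left, a five-membered ring holding one oxygen and one nitrogen, with a methyl group on C2. You have `[O:3]=[CH:4][N:6]=[C:2]1[CH2:5][CH2:8]1` on the right, a three-membered carbon ring whose carbon C2 is doubly bonded to N6, and N6 carries a formyl group. What has to happen to get from one to the other? H8 leaves the methyl carbon, so C8-H8 breaks. The same hydrogen lands on the ring carbon, so C5-H8 forms. The small ring closes as C8-C5 forms. And the old ring opens as C5-O3 breaks, leaving O3 as the oxygen of the formyl group on C4.

The forecaster reasoned that the stabilisation of the reactant ring would have to be given up. It reasoned that the small ring of the product, with its exocyclic double bond, would add a further cost. The forecaster thought that the hydrogen would have to cross a carbon-carbon bond that was itself only being made, and it thought the orbital alignment for that would be poor. The methyl group was expected to give no real help, and the nitrogen lone pair was expected to compensate only in part. From all this the forecaster concluded that the barrier should be very high. It also reasoned that the reaction would run strongly uphill, so that the transition state should look like the product. The forecaster therefore expected a late transition state, with the new carbon-carbon bond far along and the old bond from carbon to hydrogen clearly stretched.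

Now turn to the optimised saddle point, geometry first. How close have the two carbons come? The optimised structure has a C8-C5 distance of 1.87 Å at the transition state, against a C8-C5 distance of 1.55 Å at the product end of the path. On that distance, the blind forecast of 1.98 Å for C8-C5 at the transition state was 0.11 Å too long, which counts as a hit. And the hydrogen that is leaving the methyl group? It starts from a C8-H8 distance of 1.10 Å at the reactant end of the path, and the saddle point shows a C8-H8 distance of 1.28 Å at the transition state. The forecast of 1.40 Å for C8-H8 was 0.12 Å too long, which counts as a hit. On the other side of the hydrogen you find a C5-H8 distance of 1.36 Å, while the ring oxygen stands off with a C5-O3 distance of 2.72 Å.

Which of these motions does the molecule make as it crosses the top? The saddle point has a single imaginary frequency of 971i cm-1. Within that mode, C5-H8 makes up 57% of the stretching of the four forming and breaking bonds in the imaginary mode, and C8-H8 makes up 40% of the stretching of the four forming and breaking bonds in the imaginary mode.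

How far has each bond come? One word on conventions: the bond orders are of Wiberg's kind, in the IAO basis and the charges are IAO charges. For the ring opening, C5-O3 stands at 94% of its change in bond order at the transition state. For the ring closure, C8-C5 stands at 49% of its change in bond order, and for the departing hydrogen, C8-H8 stands at 48% of its change in bond order. For its arrival on the ring carbon, C5-H8 stands at 44% of its change in bond order. As to the sequence, along the path C5-O3 changes before C8-C5, and along the path C5-O3 changes before C8-H8. Over the whole set, on average the four forming and breaking bonds stand at 59% of their change in bond order at the transition state. Where on the path does that put the saddle point? The blind forecast that the transition state would be late does not hold: this is a central transition state.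

That leaves the energies, and you need to know how they are counted: what follows is electronic energy at B3LYP-D3(BJ)/def2-SVP in the gas phase wherever nothing else is named, with each barrier counted from the minimum at the reactant end of the path. The product end lies at a 39.1 kcal/mol reaction energy in electronic energy between the minima at the two ends of the path at B3LYP-D3(BJ)/def2-SVP in the gas phase. How high is the top? The climb comes out as a 93.9 kcal/mol barrier in electronic energy above the minimum at the reactant end of the path at B3LYP-D3(BJ)/def2-SVP in the gas phase. Set against this figure, the blind forecast of 75.0 kcal/mol for the barrier in electronic energy above the minimum at the reactant end of the path at B3LYP-D3(BJ)/def2-SVP in the gas phase was 18.9 kcal/mol too low.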